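`C[C:1]1=[C:2](C(F)F)[CH2:4][O:3][S@@:9](=O)[CH2:5]1`

Notes on one saddle point, three levels. Start from the drawing. C4 and C5 are both methylene carbons: C4 is bonded to the ring oxygen O3, and C5 is bonded to sulfur S9, which also carries an oxygen outside the ring. C5 is attached to C1, which bears a methyl group. C4 is attached to C2, which bears the difluoromethyl group. C1 and C2 share the ring's double bond, and the drawn ring has six members: C1, C2, C4, O3, S9 and C5.

The reaction as drawn: `C[C:1]1=[C:2](C(F)F)[CH2:4][O:3][S@@:9](=O)[CH2:5]1>>C[C:1]([C:2](C(F)F)=[CH2:4])=[CH2:5].O=[S:9]=[O:3]`

The step drawn here, read from left to right, is a retro-hetero-Diels-Alder loss of sulfur dioxide from a sultine to a diene.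

Two bonds break, C5-S9 and C4-O3. In the drawn product, C1-C2 drops to a single bond, while C5-C1 and C2-C4 each rise to a double bond, and O3-S9 rises to a double bond in the departing molecule. At the saddle point the reacting atoms form a ring of six atoms, and the shape is endo.

The geometries come from B3LYP-D3(BJ)/def2-SVP in the gas phase. The saddle point and the minima on both sides were optimised there, and M06-2X/def2-TZVP and ωB97M-V/def2-TZVP are single points on those structures. How high is the barrier at each level? What reaction energy goes with each? By how much does each single-point barrier differ from the one at the geometry's own level?

For the bookkeeping: unless something else is named, an energy here is an electronic energy at B3LYP-D3(BJ)/def2-SVP in the gas phase and a barrier is counted from the reactant at its lowest located minimum. The calculation finds an 18.0 kcal/mol barrier at B3LYP-D3(BJ)/def2-SVP in the gas phase, in electronic energy, above the reactant at its lowest located minimum for this step. On the same structures, the first of the other levels gives a 23.0 kcal/mol barrier at M06-2X/def2-TZVP//B3LYP-D3(BJ)/def2-SVP in the gas phase, in electronic energy, above the reactant at its lowest located minimum. The remaining level yields a 22.3 kcal/mol barrier at ωB97M-V/def2-TZVP//B3LYP-D3(BJ)/def2-SVP in the gas phase, in electronic energy, above the reactant at its lowest located minimum.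

Now the far end of the path, with the diene and sulfur dioxide as separate molecules. The geometry's own level gives a reaction energy of 15.3 kcal/mol at B3LYP-D3(BJ)/def2-SVP in the gas phase, in electronic energy, between the separate, relaxed molecules of the two sides. The first single point comes to a reaction energy of 11.0 kcal/mol at M06-2X/def2-TZVP//B3LYP-D3(BJ)/def2-SVP in the gas phase, in electronic energy, between the separate, relaxed molecules of the two sides. The second comes to a reaction energy of 9.1 kcal/mol at ωB97M-V/def2-TZVP//B3LYP-D3(BJ)/def2-SVP in the gas phase, in electronic energy, between the separate, relaxed molecules of the two sides.

Back to the barrier, taking the single points in the same order and setting each against the geometry's own level.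

With B3LYP-D3(BJ)/def2-SVP as the reference, M06-2X/def2-TZVP//B3LYP-D3(BJ)/def2-SVP gives a barrier, counted from the reactant at its lowest located minimum, that is 5.0 kcal/mol higher, in electronic energy in the gas phase. For the other single point, with B3LYP-D3(BJ)/def2-SVP as the reference, ωB97M-V/def2-TZVP//B3LYP-D3(BJ)/def2-SVP gives a barrier, counted from the reactant at its lowest located minimum, that is 4.3 kcal/mol higher, in electronic energy in the gas phase.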